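Start with what sits on the reacting atoms in this reaction: `N#C[C:8]1=[CH:1][CH2:7][CH2:4]1>>N#C[C:8]([CH:1]=[CH2:7])=[CH2:4]`. On the left, C8 carries a cyano group, C1 carries one hydrogen, and C7 and C4 are methylene carbons with two hydrogens each. The step drawn here, read from left to right, is an electrocyclic ring opening of a cyclobutene. What does the ring look like as drawn? You count four carbons in it, in the ring order C8, C1, C7, C4, with C4 bonded back to C8. Its one double bond is C1-C8, so the cyano group stands on one carbon of that double bond, and C1 is the other. C4 is the ring neighbour of C8, and C7 is the ring neighbour of C1. The two methylene carbons are bonded to each other by a single bond, C7-C4. Which bond is lost? Compare the two sides of the arrow and you find C7 and C4 with no bond between them on the right: C7-C4 breaks, and the ring opens. What happens to the other three ring bonds? C7-C1 rises to a double bond. C8-C4 rises to a double bond. C1-C8 drops to a single bond. No atom enters or leaves: every carbon and hydrogen of the left side stands on the right. What is new in the product, `[CH2:7]=[CH:1][C:8](=[CH2:4])C#N`? You now have an open chain of four carbons with two double bonds, a diene. C8 bears the cyano group, a double bond to C4 and a single bond to C1; C1 keeps its hydrogen; C7 and C4 are the methylene ends of the chain. The geometries come from B3LYP-D3(BJ)/def2-SVP; the barriers, electronic energies in the gas phase, count from the reactant at its lowest located minimum. At B3LYP/def2-SVP this step's barrier is 36.3 kcal/mol, at B3LYP-D3(BJ)/def2-SVP 35.7 kcal/mol: a move by -0.6 kcal/mol. The class's own record, 208 steps computed alike: a median move of -0.7 kcal/mol, eight of ten from -1.0 kcal/mol to +0.1 kcal/mol: this step lies inside that span. What to allow for on a next step of this class computed alike: 0.8 kcal/mol around the barrier at B3LYP/def2-SVP with the class's median added, as in eight of ten or more of these steps. This step's own sum, 35.6 kcal/mol, misses its barrier at B3LYP-D3(BJ)/def2-SVP by 0.1 kcal/mol: within the allowance.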